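Look at the reactant `C[C@@:7](N)([C:2](=O)O)[CH2:5][OH:6]` and ask what sits around the reacting atoms. C7 is a quaternary carbon that carries a methyl group, an amino group, the carboxyl carbon C2 and the methylene carbon C5. C5 bears the hydroxyl oxygen O6. C2 has a carbonyl oxygen and a hydroxyl group of its own.

Which bonds have to change? Compare the reactant with the products `C[C:7](N)=[CH2:5]` and `O=[C:2](O)[OH:6]`. C2-O6 forms. C7-C2 breaks. C5-O6 breaks. C7-C5 rises to a double bond. The four atoms C7, C2, O6 and C5 make up a ring of four at the saddle point.

What would you guess from the drawings alone? The forecaster reasoned that three bonds changing at once in a ring of four atoms should demand a high barrier. It thought the amino group on C7 would stabilise positive character growing there as the bond to C2 stretches, and it expected the methyl group to add a further push. It reasoned that C2 should welcome an oxygen nucleophile, but that a neutral hydroxyl group would be a poor one. The forecaster argued that the approach of O6 to C2 would trigger everything else, so the new bond should be the most developed of the changing bonds. It expected the carbon-carbon bond to be stretched but largely intact.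

The energies are electronic energies at B3LYP-D3/TZVP in the gas phase, each side as the set optimised it, each molecule on its own: the energies and the saddle point come from the RGD1 data set, which assigned the saddle point to this reaction with a trained classifier and reports no path followed from it at a DFT level. Ours are the bond orders (Wiberg, IAO basis) and the IAO charges, at B3LYP-D3(BJ)/def2-SVP on the set's geometries.

Now, how long are the three bonds in the ring? The calculation gives C2-O6 at 1.58 Å and C7-C2 at 1.81 Å and C5-O6 at 1.99 Å at the transition state. On the forming bond: the forecast of 1.95 Å for C2-O6 is 0.37 Å longer than the calculated value. On the breaking carbon-carbon bond: the forecast of 2.10 Å for C7-C2 is 0.29 Å longer than the calculated value.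

How far has each bond come? In bond-order terms, C2-O6 stands at 62% of its change in bond order, and C7-C2 stands at 41% of its change in bond order. On these two bonds: the blind forecast that C2-O6 would be further along than C7-C2 at the transition state holds: at the transition state, C7-C2 is less advanced than C2-O6. And the carbon-oxygen bond that breaks? Here C5-O6 stands at 62% of its change in bond order at the transition state. The double bond in the making shows a C7-C5 bond order of 1.24. Where does that place the saddle point between the two sides? By the calculation, this is a central transition state.

Which atoms of the ring carry charge? The calculation puts a charge of 0.57 e on C2 at the transition state and a charge of -0.52 e on O6.

Only now the energies. How high is the climb? The calculation gives a barrier of 67.2 kcal/mol above the reactant. On that height: the blind forecast of 60.0 kcal/mol for the barrier lies 7.2 kcal/mol under the calculated value. How do the two sides compare? The calculation gives a 15.8 kcal/mol reaction energy. For the way back it gives a reverse barrier above the separate products that comes to 51.4 kcal/mol.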